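In `COC(=O)[C:9](C#N)=[N+:6]=[N-:7].C1[CH:5]=[CH:3]1>>COC(=O)[C@:9]1(C#N)[N:6]=[N:7][C@H:3]2C[C@@H:5]12`, two new bonds form, C9-C5 and N7-C3, and no bond breaks. One partner is a diazo compound. Its chain of C9, N6 and N7 is drawn with a double bond from C9 to N6 and another from N6 to N7, with a formal positive charge on N6 and a formal negative charge on N7. C9, the carbon end of this chain, bears no hydrogen. It carries two groups: a methyl ester group, attached through its carbonyl carbon, and a cyano group, attached through its carbon. The other partner is cyclopropene, a ring of three carbon atoms. Its double bond joins C5 and C3, which are alike as drawn, each bearing one hydrogen, and the third ring atom is a methylene group bonded to both. At the same time as the new bonds form, C9-N6 drops to a single bond and C5-C3 drops to a single bond. The product has lost both formal charges and holds a new ring of five atoms. C9 now bears four single bonds, and the neutral N6 and N7 stand in the ring between C9 and C3.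

This reaction's class has a card (the numbers of one class's reactions, counted together), which rests on 39 reactions of our own computing; each is, as drawn, a 1,3-dipolar cycloaddition of a diazo compound to an alkene; without exception they pair a diazo compound with an (E)-1,2-disubstituted alkene, a (Z)-1,2-disubstituted or trisubstituted alkene, a cyclopropene, or a doubly activated cyclic alkene; each holds 9 to 12 non-hydrogen atoms in all. Electronic energies throughout, at ωB97M-V/def2-TZVP//B3LYP-D3(BJ)/def2-SVP in the gas phase; barriers are measured from the separated molecules. On the card the middle eight tenths of the barriers run from 6.7 kcal/mol to 15.2 kcal/mol, around a median of 10.6 kcal/mol. Tried on its own members, each left out in turn, the median of the others misses the calculated barrier by 2.9 kcal/mol on the mean; 38% of these estimates lie within two kcal/mol. This reaction's own estimate, made without it, is 10.5 kcal/mol. This reaction's own calculation finds a barrier of 14.6 kcal/mol. This reaction's barrier falls inside the span of eight of ten of the card's barriers. The estimate came out 4.1 kcal/mol too low, a miss larger than the card's mean error of 2.9 kcal/mol. At the saddle point, for C9-C5 the card's middle eight tenths run from 2.13 Å to 2.32 Å, the card's estimate is 2.21 Å, the calculated length 2.32 Å; for N7-C3 the card's middle eight tenths run from 2.16 Å to 2.43 Å, the card's estimate is 2.30 Å, the calculated length 2.22 Å.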